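I start with the drawing: `Fc1cc(F)cc(-c2ccc3[c:7]([C:3](=[O:10])[O-:1])[n:4][o:8][c:9]3c2)c1>>[O:10]=[C:3]=[O:1].Fc1cc(F)cc(-c2ccc([C:7]#[N:4])[c:9]([O-:8])c2)c1`. The reactant has a five-membered ring fused to a six-membered ring. Now I walk around the reacting atoms. C7 carries the carboxylate group through C3, and C3 holds O1 and O10. O1 carries the minus sign as drawn. C7 is double-bonded to N4. N4 is single-bonded to O8. O8 is bonded to C9, a carbon of the benzene ring. A difluorophenyl group stands on that benzene ring, and it is bonded to none of these atoms.

Now the right-hand side. C3 has left with O1 and O10 as carbon dioxide. C7 and N4 make up the cyano group. O8 stays on C9 and carries the minus sign there.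

The step drawn here, read from left to right, is a Kemp decarboxylation, in which a 1,2-benzisoxazole-3-carboxylate loses carbon dioxide as the N-O bond breaks, drawn as one step.

I list the changes. Two bonds break: C3-C7 and N4-O8. The drawing shows no bond that forms. O1-C3 rises to a double bond, and C7-N4 rises to a triple bond.

Do the two breaks share one stage of the path? The path runs in one stage. Which of them moves first? Along the path N4-O8 changes before C3-C7.

I need a yardstick for progress: by bond order is meant the Wiberg bond order in the IAO basis, by charge the IAO charge, at B3LYP-D3(BJ)/ma-def2-SVP (with p functions on hydrogen). How far has each bond come at the transition state? I begin with the lengths. The starting structure has C3-C7 at 1.53 Å at the reactant end of the path and N4-O8 at 1.40 Å. The saddle point has lengths of 1.80 Å for C3-C7 and 2.12 Å for N4-O8 at the transition state. Now the bond orders. The bond order of C3-C7 at the transition state, 0.50, is larger than that of N4-O8, 0.36. In terms of progress, C3-C7 stands at 45% of its change in bond order at the transition state, and N4-O8 stands at 67% of its change in bond order. I commit to that sequence: at the transition state, C3-C7 is less advanced than N4-O8.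

What does the motion at the saddle point look like? The structure carries a single imaginary frequency of 406i cm-1, and N4-O8 makes up 53% of the stretching of the two breaking bonds in the imaginary mode.

Where does the minus sign stand on its way to O8? I put the two values for that atom side by side: O8 with a charge of -0.21 e at the reactant end of the path and O8 with a charge of -0.52 e at the transition state. And the future cyano group? The calculation finds a C7-N4 bond order of 2.14.

Where between reactant and product does this point lie? The two breaking bonds have made 56% of their change in bond order on average. This is a central transition state.

That settles the geometry. Next I ask how high the pass is. What follows is electronic energy at ωB97M-V/def2-TZVP on geometries from B3LYP-D3(BJ)/ma-def2-SVP (with p functions on hydrogen) in a conductor-like polarizable continuum model of acetonitrile, with each barrier counted from the minimum at the reactant end of the path, wherever nothing else is named; the geometries were optimised in that medium too. This step faces a barrier of 28.0 kcal/mol above the minimum at the reactant end of the path, in electronic energy at ωB97M-V/def2-TZVP//B3LYP-D3(BJ)/ma-def2-SVP (with p functions on hydrogen) in a conductor-like polarizable continuum model of acetonitrile.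

Where does the step end? It closes with a -25.1 kcal/mol reaction energy between the minima at the two ends of the path, in electronic energy at ωB97M-V/def2-TZVP//B3LYP-D3(BJ)/ma-def2-SVP (with p functions on hydrogen) in a conductor-like polarizable continuum model of acetonitrile.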